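I start with the drawing. The step as drawn is `COc1ccc(/[C:7]([CH:1]=[O:8])=[C:6](\C)[CH3:5])cc1>>COc1ccc(/[C:7](=[CH:1]/[OH:8])[C:6](C)=[CH2:5])cc1`. C7 carries the aryl ring, with its methoxy group para to C7, and it carries C1 as well. C1 is the aldehyde carbon, and O8 is its oxygen. C7 is double-bonded to C6. C6 holds two methyl groups. One of them is C5, and H5 is one of its three hydrogens. That is the hydrogen that moves. On the right side of the arrow it stands on O8.

I write the chain out: O8, C1, C7, C6, C5. Five heavy atoms in a row, joined by double and single bonds in turn. H5 starts on one end of that chain and finishes on the other. On the right, O8 is a hydroxyl oxygen on C1, and C5 is a methylene end on C6. The aryl ring stays on C7. The other methyl group stays on C6.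

The step drawn here, read from left to right, is a [1,5] sigmatropic shift of hydrogen from a methyl group, cis to the carbonyl group, to the oxygen of an enone or enal, giving a dienol.

Now I count the changes. H5-C5 breaks. H5-O8 forms. The drawing also shifts double bonds. C5-C6 rises to a double bond. C6-C7 drops to a single bond. C7-C1 rises to a double bond. C1-O8 drops to a single bond. That is my map, and I commit to it.

I fix my terms now. The level here is B3LYP-D3(BJ)/def2-SVP in the gas phase and the kind of energy electronic energy, save where another is named; a barrier is measured from the minimum at the reactant end of the path. By bond order is meant the Wiberg bond order in the IAO basis, by charge the IAO charge.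

On the climb I watch H5, C5 and O8. Once 25% of the stretch of the path in which the bonds change lies behind, the electronic energy at B3LYP-D3(BJ)/def2-SVP in the gas phase has come to 17.1 kcal/mol above the minimum at the reactant end of the path; H5-O8 measures 1.55 Å (bond order 0.14), H5-C5 measures 1.14 Å (0.76).

Where does the transition state lie? The transition state lies at 43% of the stretch of the path in which the bonds change. What do H5-O8 and H5-C5 look like there? Once 43% of the stretch of the path in which the bonds change lies behind, the electronic energy at B3LYP-D3(BJ)/def2-SVP in the gas phase has come to 25.8 kcal/mol above the minimum at the reactant end of the path; H5-O8 measures 1.25 Å (bond order 0.42), H5-C5 measures 1.39 Å (0.43). How high is that transition state? The calculation gives a barrier of 25.8 kcal/mol above the minimum at the reactant end of the path, in electronic energy at B3LYP-D3(BJ)/def2-SVP in the gas phase. Beside it stands a barrier of 28.9 kcal/mol above the minimum at the reactant end of the path, in electronic energy at ωB97M-V/def2-TZVP//B3LYP-D3(BJ)/def2-SVP in the gas phase. How far have the bond changes come at that transition state? Judged by how far the bond changes have come at the transition state, 53% on average (under 40% early, over 60% late), the transition state is central; the per cent of the stretch says where it lies on the way, which is another measure. The path has a single stage.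

I check H5-O8 and H5-C5 once more. Once 98% of the stretch of the path in which the bonds change lies behind, the electronic energy at B3LYP-D3(BJ)/def2-SVP in the gas phase has come to 12.9 kcal/mol above the minimum at the reactant end of the path; H5-O8 measures 0.98 Å (bond order 0.77), H5-C5 measures 1.91 Å (0.07).

The point at 98% of that stretch is not the path's end: its energy stands 4.3 kcal/mol above the minimum at the product end of the path. The calculation finds a reaction energy between the minima at the two ends of the path, in electronic energy at B3LYP-D3(BJ)/def2-SVP in the gas phase that comes to 8.6 kcal/mol.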